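`[H]/N=[C:8]1\[CH:2]=[CH:4][CH:7]1O`

Which bonds among C7, C8, C4 and C2 have to be broken and made in `[H]/N=[C:8]1\[CH:2]=[CH:4][CH:7]1O>>N=[C:8]=[CH:2]/[CH:4]=[CH:7]/O`, and how high is the barrier of this step? The bonds that change in this step: a carbon-carbon bond breaks, two carbon-carbon single bonds become double bonds and a carbon-carbon double bond becomes a single bond; the members of its class, steps that start from one molecule, drawn from a public data set and recomputed here, share this pattern. The class takes in which changing bonds share an atom and leaves out all else in a structure; in size the members go up to 10 non-hydrogen atoms. The reactant is a four-membered carbon ring, with C8, C2, C4 and C7 in that sequence round the ring and a double bond between C2 and C4. C8 carries an exocyclic imine: it has a double bond to nitrogen, and that nitrogen bears one hydrogen. C7 is the saturated ring carbon, bonded to both C4 and C8; it bears a hydroxyl group and one hydrogen. C2 and C4 each bear one hydrogen. The bond to be broken is C7-C8, the ring bond between the hydroxyl-bearing carbon and the imine carbon. C7-C4 rises to a double bond, C4-C2 drops to a single bond and C8-C2 rises to a double bond. The product is an open chain of the four carbons, with nitrogen at one end and oxygen at the other. C8 now bears two double bonds, one to nitrogen and one to C2, as the central atom of a ketenimine, and C7 now bears the hydroxyl group on a double bond to C4. The two barriers are taken from the minimum at the reactant end of the path; one level serves throughout, B3LYP-D3(BJ)/def2-SVP in the gas phase, for geometries and harmonic frequencies too; in this class one molecule passes through the saddle point. The zero-point energy is the vibrational energy left at absolute zero; the saddle point's share less the starting point's is added to the electronic barrier. The electronic barrier of this step, 27.0 kcal/mol, becomes 25.1 kcal/mol with zero-point energy: the correction amounts to -1.9 kcal/mol. -1.6 kcal/mol is the median correction over 35 of the class's steps, and -2.1 kcal/mol to -1.2 kcal/mol holds four in five of them; the step told here lies inside that range. With only the electronic barrier of a further step in hand: take off 1.6 kcal/mol, keep 0.5 kcal/mol as margin; at least four of five counted steps lay inside. Tried on this step: 27.0 kcal/mol with 1.6 kcal/mol taken off comes to 25.4 kcal/mol; the calculation gives 25.1 kcal/mol: 0.3 kcal/mol off, inside the margin.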